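The forecaster's first thought on seeing `O=[CH:2][C:9](=O)[NH:5]O` was that the fragmentation would demand a cramped four-membered arrangement of the reacting atoms. The drawn structures show what must change. In the reactant H5 is bonded to N5, N5 to C9, and C9 to the aldehyde carbon C2. In the products `[CH2:2]=O` and `O=[C:9]=[N:5]O` the former H5 is bonded to C2. C2-H5 forms, N5-H5 breaks and C9-C2 breaks, while N5-C9 rises to a double bond.

The forecaster reasoned that a hydrogen bridging two atoms that are not bonded to each other would sit at an angle far from linear. It reasoned further that the new bond to hydrogen and the cleavage of the carbon-carbon bond would both have to be developed to a considerable degree in one and the same structure. The forecaster thought that nothing in a neutral closed-shell molecule would ease this, and that the cumulated double bonds of the nitrogen-bearing fragment would stabilise it only once the carbon-carbon bond was largely gone. Some help was expected from the aldehyde oxygen on C2, which the forecaster thought would make that carbon a readier acceptor of hydrogen. The hydroxyl group on N5 was expected to make the nitrogen more willing to give its hydrogen up. From this balance the forecaster expected a high barrier. For the geometry, the forecaster argued that a carbon-carbon single bond should need considerable stretching before the fragments part. The bond from nitrogen to hydrogen was expected to be stretched moderately. The forecaster judged that both events would be about equally developed, and it reasoned that the transition state should therefore be central.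

The energies are electronic energies at B3LYP-D3/TZVP in the gas phase, each side as the set optimised it, each molecule on its own: the energies and the saddle point come from the RGD1 data set, which assigned the saddle point to this reaction with a trained classifier and reports no path followed from it at a DFT level. Ours are the bond orders (Wiberg, IAO basis) and the IAO charges, at B3LYP-D3(BJ)/def2-SVP on the set's geometries.

The reacting atoms H5, N5, C9 and C2 form a ring of four atoms at the saddle point. Within this ring the optimised structure has a C9-C2 distance of 2.07 Å at the transition state. The forecast of 2.05 Å for C9-C2 is 0.02 Å shorter than the calculated value and counts as a hit. The hydrogen in transfer is described by an N5-H5 distance of 1.30 Å and a C2-H5 distance of 1.43 Å. On the nitrogen side of that hydrogen: the forecast of 1.35 Å for N5-H5 is 0.05 Å longer than the calculated value and counts as a hit.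

The bond orders describe the same ring from another side. The two breaking bonds appear as C9-C2 with a bond order of 0.30 and N5-H5 with a bond order of 0.40, and the remaining two ring bonds as C2-H5 with a bond order of 0.36 and N5-C9 with a bond order of 1.50. Expressed as shares of each bond's change, C9-C2 has made 67% of its change in bond order, N5-H5 has made 54% of its change in bond order, and C2-H5 has made 39% of its change in bond order. At the transition state, C9-C2 is further along than C2-H5. The carbon-carbon cleavage thus runs ahead of the hydrogen transfer, whereas the forecaster had expected the two to be about equally developed. The spread among these shares is condensed into a synchronicity of 0.87 at the transition state, and on average the three forming and breaking bonds stand at 53% of their change in bond order at the transition state. As to where the saddle point stands between the two sides, the blind forecast that the transition state would be central holds: the transition state is central.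

The energies remain. The calculation assigns the fragmentation a reaction energy of 28.9 kcal/mol. The way back from formaldehyde and its partner has a reverse barrier of 50.8 kcal/mol above the separate products. In the forward direction the computed result is a barrier of 79.6 kcal/mol above the reactant. The blind forecast of 60.0 kcal/mol for the barrier lies 19.6 kcal/mol under the calculated value.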